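The reaction as drawn is `COC(=O)[C:9](S(C)(=O)=O)=[N+:1]=[N-:7].FC(F)(F)C[C:5]#[CH:3]>>COC(=O)[C@@:9]1(S(C)(=O)=O)[N:1]=[N:7][C:5](CC(F)(F)F)=[CH:3]1`. On the diazo side, C9 carries a methyl ester and a methylsulfonyl group and is bonded to N1, which in turn is bonded to the end nitrogen N7. On the alkyne side, C3 is the terminal carbon and carries a hydrogen, while C5 carries a methylene group with a trifluoromethyl group on it.

Which atoms meet? In the drawn product C9 is bonded to C3 and N7 is bonded to C5, so two new bonds form and a ring closes. That drawn ring holds five atoms: C9, N1, N7, C5 and C3. C9-N1 drops to a single bond, and C3-C5 drops to a double bond. As drawn, from left to right, this step is a 1,3-dipolar cycloaddition of a diazo compound to an alkyne.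

Where do the structures behind the energies come from? The saddle point, at which the reacting atoms form a ring of five atoms, and the minima on both sides were optimised at B3LYP-D3(BJ)/def2-SVP in the gas phase. Every other level here is a single point on those geometries. For what comes next, energies are given in electronic energy at B3LYP-D3(BJ)/def2-SVP in the gas phase, unless something else is named, and a barrier is counted from the separated molecules.

What does a change of level do to the barrier of this one saddle point? Start with the level whose name differs in the basis set alone: in the calculation, going from B3LYP-D3(BJ)/def2-SVP to B3LYP-D3(BJ)/def2-TZVP//B3LYP-D3(BJ)/def2-SVP, in electronic energy in the gas phase, raises the barrier, counted from the separated molecules, by 4.0 kcal/mol. Next come two levels that share a basis set. For the first of these, going from B3LYP-D3(BJ)/def2-SVP to B3LYP/6-31G(d)//B3LYP-D3(BJ)/def2-SVP, in electronic energy in the gas phase, raises the barrier, counted from the separated molecules, by 7.1 kcal/mol. For the second, going from B3LYP-D3(BJ)/def2-SVP to M06-2X/6-31G(d)//B3LYP-D3(BJ)/def2-SVP, in electronic energy in the gas phase, raises the barrier, counted from the separated molecules, by 3.7 kcal/mol. For the one single point that remains, going from B3LYP-D3(BJ)/def2-SVP to ωB97X-D/def2-TZVP//B3LYP-D3(BJ)/def2-SVP, in electronic energy in the gas phase, raises the barrier, counted from the separated molecules, by 8.1 kcal/mol.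

How high, then, is the barrier at each level? The optimised saddle point itself has a 14.7 kcal/mol barrier in electronic energy above the separated molecules at B3LYP-D3(BJ)/def2-SVP in the gas phase. The single point with the new basis set gives an 18.6 kcal/mol barrier in electronic energy above the separated molecules at B3LYP-D3(BJ)/def2-TZVP//B3LYP-D3(BJ)/def2-SVP in the gas phase. The pair sharing a basis set comes with a 21.8 kcal/mol barrier in electronic energy above the separated molecules at B3LYP/6-31G(d)//B3LYP-D3(BJ)/def2-SVP in the gas phase and an 18.3 kcal/mol barrier in electronic energy above the separated molecules at M06-2X/6-31G(d)//B3LYP-D3(BJ)/def2-SVP in the gas phase. The remaining single point gives a 22.8 kcal/mol barrier in electronic energy above the separated molecules at ωB97X-D/def2-TZVP//B3LYP-D3(BJ)/def2-SVP in the gas phase.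

What separates the two sides of the reaction, taken in the same order of levels? The optimised minima have a reaction energy of -52.3 kcal/mol in electronic energy between the separate, relaxed molecules of the two sides at B3LYP-D3(BJ)/def2-SVP in the gas phase. The single point with the new basis set yields a reaction energy of -42.1 kcal/mol in electronic energy between the separate, relaxed molecules of the two sides at B3LYP-D3(BJ)/def2-TZVP//B3LYP-D3(BJ)/def2-SVP in the gas phase. The pair sharing a basis set comes with a reaction energy of -44.7 kcal/mol in electronic energy between the separate, relaxed molecules of the two sides at B3LYP/6-31G(d)//B3LYP-D3(BJ)/def2-SVP in the gas phase and a reaction energy of -53.1 kcal/mol in electronic energy between the separate, relaxed molecules of the two sides at M06-2X/6-31G(d)//B3LYP-D3(BJ)/def2-SVP in the gas phase. The remaining single point yields a reaction energy of -46.4 kcal/mol in electronic energy between the separate, relaxed molecules of the two sides at ωB97X-D/def2-TZVP//B3LYP-D3(BJ)/def2-SVP in the gas phase.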